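Trust nothing that cannot be read off the structures. Begin at the reactant end of the path, where no bond has started to change and two separate molecules stand. One molecule is `CC[C:8]#[N+:3][O-:1]`. An ethyl group stands on C8, C8 is triply bonded to N3, N3 bears a formal positive charge, and O1, bonded to N3, bears a formal negative charge. The other molecule is `COC[C:2]#[C:5]C`. C2 and C5 share a triple bond, C2 carries a methoxymethyl group and C5 carries a methyl group. The step as drawn joins them: `CC[C:8]#[N+:3][O-:1].COC[C:2]#[C:5]C>>CC[c:8]1[n:3][o:1][c:2](COC)[c:5]1C`. As drawn, from left to right, this step is a 1,3-dipolar cycloaddition of a nitrile oxide to an alkyne.

Check what the drawing demands. C8 and C5 are unbonded on the left and bonded on the right, so C8-C5 forms. O1 and C2 are likewise unbonded on the left and bonded on the right, so O1-C2 forms. These two new bonds close a ring of five atoms in `CC[c:8]1[n:3][o:1][c:2](COC)[c:5]1C`: O1, N3, C8, C5 and C2 in turn. C8 keeps its ethyl group, C5 its methyl group and C2 its methoxymethyl group, each now on the ring.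

Every number needs its terms named. The setting, unless another is named: electronic energy, B3LYP-D3(BJ)/def2-SVP, the gas phase, with a barrier measured from the complex of the two partners. The bond orders are of Wiberg's kind, in the IAO basis.

Now look hard at the two pairs of atoms that must meet, C8 with C5 and O1 with C2. Where do they stand near the start of the stretch, and at what energy? At 3% of the stretch of the path in which the bonds change, the electronic energy at B3LYP-D3(BJ)/def2-SVP in the gas phase is 12.1 kcal/mol above the complex of the two partners, with C8-C5 at 2.52 Å (bond order 0.08), O1-C2 at 2.52 Å (0.06).

Then comes the sceptic's plain demand. Where does the transition state lie? The transition state comes at 24% of the stretch of the path in which the bonds change. How high does that saddle point stand? The calculation gives a barrier of 16.3 kcal/mol at B3LYP-D3(BJ)/def2-SVP in the gas phase, in electronic energy, above the complex of the two partners, beside a barrier of 19.0 kcal/mol at ωB97M-V/def2-TZVP//B3LYP-D3(BJ)/def2-SVP in the gas phase, in electronic energy, above the complex of the two partners. And how far have C8-C5 and O1-C2 moved in bond order at that point, taken as a pair? The two forming bonds have made 19% of their change in bond order at the transition state, on average: by that measure (under 40% early, over 60% late) it is early; where it lies on the way, in per cent of the stretch, is another measure. The path has a single stage.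

Keep watching C8-C5 and O1-C2. What lengths and bond orders do these pairs reach on the far side of the saddle point? At 75% of the stretch of the path in which the bonds change, the electronic energy at B3LYP-D3(BJ)/def2-SVP in the gas phase is 26.3 kcal/mol below the complex of the two partners, with C8-C5 at 1.60 Å (bond order 1.00), O1-C2 at 1.80 Å (0.78). The point at 75% of that stretch is not the path's end: its energy stands 49.5 kcal/mol above the minimum at the product end of the path. For the whole step the calculation has a reaction energy of -75.8 kcal/mol at B3LYP-D3(BJ)/def2-SVP in the gas phase, in electronic energy, between the minima at the two ends of the path.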